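How close can somebody get to this step with nothing but the drawn structures to go on?

Let us begin with what the forecaster had in front of it. It could see the structures, the bonds that change, the level and the medium, and it could see no number from the calculation. This is the reaction it saw: `[CH:4]#[N+:8][CH2-:5].COC[C:2]1=[CH:6]CCCC1>>COC[C@:2]12CCCC[C@H:6]1[CH2:5][N:8]=[CH:4]2`. As drawn, from left to right, this step is a 1,3-dipolar cycloaddition of a nitrile ylide to an alkene. Partner A is `[CH:4]#[N+:8][CH2-:5]`, which bears C4, C5 and N8, and partner B is `COC[C:2]1=[CH:6]CCCC1`, which bears C2 and C6.

Read the drawing slowly. In partner A, N8 stands between C4, the end with one hydrogen, and C5, the methylene end. In partner B, a double bond joins C2 and C6. C2 carries the methoxymethyl arm, and C6 carries one hydrogen. Two bonds form, C4-C2 and C5-C6, and none breaks, while C2-C6 drops to a single bond and C4-N8 drops from a triple to a double bond. The product has a new five-membered ring fused to the old six-membered ring.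

Now follow the forecaster's thinking. The forecaster reasoned that the main electronic force would be the high-lying occupied orbital of partner A meeting the empty orbital of partner B. It reasoned that this interaction should be strongest where C5 meets C6. The forecaster argued that the methoxymethyl arm would push C4 away from the fully substituted C2. It therefore expected C5-C6 to be the shorter forming bond and expected C4-C2 to be the longer one. The forecaster judged partner A so reactive and the step so strongly exergonic that the transition state should come early. It expected the cost of building a quaternary centre and of bringing two partners together to add to the barrier.

Now we can turn to the calculation, and to the geometry of its saddle point, which has a single imaginary frequency of 441i cm-1. Take the bond at the substituted carbon, with C4-C2 measuring 2.34 Å at the transition state. The forecast of 2.45 Å for C4-C2 came out 0.11 Å too long, which counts as a hit. The other forming bond has C5-C6 measuring 2.45 Å. The forecast of 2.25 Å for C5-C6 came out 0.20 Å too short. C4-C2 at the transition state, 2.34 Å, is shorter than C5-C6, 2.45 Å. The forecast that C5-C6 would be the shorter forming bond does not hold.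

The next question needs a definition: by bond order is meant the Wiberg bond order in the IAO basis, by charge the IAO charge, at B3LYP-D3(BJ)/def2-SVP. With that in hand, the bond order of C4-C2 at the transition state, 0.26, and that of C5-C6, 0.27, are about the same. The bonds already present in the partners stand at a bond order of 1.58 for C2-C6 at the transition state and a bond order of 1.44 for N8-C5. The two forming bonds have made 27% of their change in bond order on average. The blind forecast that the transition state would be early holds: this is an early transition state.

Two electronic details come next. The gap from the HOMO of partner A to the LUMO of partner B at B3LYP-D3(BJ)/def2-SVP, 6.1 eV, and the gap from the HOMO of partner B to the LUMO of partner A at B3LYP-D3(BJ)/def2-SVP, 6.2 eV, are about the same. As for the flow of charge, partner A has given up 0.07 e of charge at the transition state, and partner B has taken up 0.07 e of charge at the transition state.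

That leaves the energies. For these, unless the sentence names something else, read every energy as free energy (harmonic, 1 atm) at B3LYP-D3(BJ)/def2-TZVP on geometries from B3LYP-D3(BJ)/def2-SVP in the gas phase and every barrier as measured from the complex of the two partners. The step as a whole has a reaction energy of -44.4 kcal/mol at B3LYP-D3(BJ)/def2-TZVP//B3LYP-D3(BJ)/def2-SVP in the gas phase, in free energy (harmonic, 1 atm), between the minima at the two ends of the path. On the way there the calculation places an 18.5 kcal/mol barrier at B3LYP-D3(BJ)/def2-TZVP//B3LYP-D3(BJ)/def2-SVP in the gas phase, in free energy (harmonic, 1 atm), above the complex of the two partners. The blind forecast of 19.0 kcal/mol for the barrier in free energy (harmonic, 1 atm) above the complex of the two partners at B3LYP-D3(BJ)/def2-TZVP//B3LYP-D3(BJ)/def2-SVP in the gas phase came out 0.5 kcal/mol too high, which counts as a hit. On the same geometries the more reliable ωB97M-V/def2-TZVP puts this step's reaction energy about 12 kcal/mol lower than B3LYP-D3(BJ)/def2-TZVP does, which would make it about -56 kcal/mol in free energy.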